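Around the reacting atoms the drawing places an allyl chain on oxygen and, on a sulfur of the central carbon, an oxazole ring joined through its carbon between ring oxygen and ring nitrogen: `c1coc(S[C:5]([O:9][CH2:1][CH:3]=[CH2:6])=[S:7])n1>>c1coc(S[C:5](=[O:9])[S:7][CH2:6][CH:3]=[CH2:1])n1`. As drawn, from left to right, this step is a [3,3] rearrangement of an O-allylic thiono compound to the S-allylic thiolo compound, drawn as one step. The reactant is a dithiocarbonate. Its central carbon C5 carries three heteroatoms: O9 by a single bond, S7 by a double bond, and the sulfur that links it to the oxazole ring by a single bond. O9 bears the allyl chain at C1, a methylene carbon; C1 is bonded to C3, which carries one hydrogen, and C3 is joined by a double bond to the terminal methylene carbon C6. The product is also a dithiocarbonate, with O9 as the doubly bonded atom on C5 and with two sulfur atoms on C5, S7 and the one on the oxazole side. S7 bears the allyl chain, attached at C6, and C1 is the terminal methylene carbon. The new bond is S7-C6; O9-C1 is gone. C5-O9 rises to a double bond, and S7-C5 drops to a single bond. Within the chain, C1-C3 rises to a double bond, and C3-C6 drops to a single bond. Each reaction energy is taken between the reactant and the product, each at its lowest located minimum; all energies are electronic energies in the gas phase; both levels are run on one set of geometries, from B3LYP-D3(BJ)/def2-SVP. For this step the calculation gives a reaction energy of -12.5 kcal/mol at B3LYP-D3(BJ)/def2-SVP and of -14.8 kcal/mol at B3LYP-D3(BJ)/def2-TZVP, a shift of -2.3 kcal/mol. For this class (367 counted steps), the same change of level shifts the reaction energy by -2.3 kcal/mol in the median, by -2.7 kcal/mol to -1.8 kcal/mol in eight of ten; among those counted, this step lies inside that span. For a further step in this class, the reaction energy at B3LYP-D3(BJ)/def2-TZVP is estimated as the one at B3LYP-D3(BJ)/def2-SVP less 2.3 kcal/mol, allowing 0.5 kcal/mol (how far that span reaches from its median); the margin is on the shift between the two levels alone, not on how accurate either level is. On this step -12.5 kcal/mol less 2.3 kcal/mol gives -14.8 kcal/mol, which is the value computed at B3LYP-D3(BJ)/def2-TZVP to the tenth; taken over unchanged, the value at B3LYP-D3(BJ)/def2-SVP would lie 2.3 kcal/mol from the one at B3LYP-D3(BJ)/def2-TZVP.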